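For `CC(C)(C)O[C@@:2]1(C)[CH2:9][CH:8]=[N:4]1>>CC(C)(C)O/[C:2](C)=[N:4]/[CH:8]=[CH2:9]`, what does the group on C2 do to the barrier? The reactant `CC(C)(C)O[C@@:2]1(C)[CH2:9][CH:8]=[N:4]1` is a four-membered ring that holds one nitrogen atom. In this molecule C2 bears a methyl group and a tert-butoxy group. The second member, `CC(=O)O[C@:2]1(C)[CH2:9][CH:8]=[N:4]1`, carries an acetoxy group in place of the tert-butoxy group, and nothing else differs. Read from the drawing, C9-C2 breaks and the ring opens to the chain `[CH2:9]=[CH:8]/[N:4]=[C:2](\C)OC(C)(C)C`, or to `[CH2:9]=[CH:8]/[N:4]=[C:2](\C)OC(C)=O` in the acetoxy member. N4-C2 rises to a double bond, C9-C8 rises to a double bond, and C8-N4 drops to a single bond. The varied group stands on a reacting atom: its oxygen is bonded to C2, one end of the bond that breaks. What, then, happens to the barrier when this group is exchanged? What happens at the transition state of each member, at C2 and at C9? And where does each step end?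

The barrier comes in here. The setting, unless another is named: electronic energy, ωB97M-V/def2-TZVP//B3LYP-D3(BJ)/def2-SVP, the gas phase, with a barrier measured from the reactant at its lowest located minimum. In the calculation, from the acetoxy member to the tert-butoxy member the barrier in electronic energy above the reactant at its lowest located minimum at ωB97M-V/def2-TZVP//B3LYP-D3(BJ)/def2-SVP in the gas phase goes down by 9.8 kcal/mol, from 33.3 kcal/mol to 23.5 kcal/mol.

The transition states come next. The varied group stands on C2. Bond orders are Wiberg bond orders in the IAO basis and charges are IAO charges, at B3LYP-D3(BJ)/def2-SVP. The next bond to ask about is C9-C2, with the charge on C2 beside it. Along the path, the transition state is central in both members. For the breaking bond and for the atom that bears the group, the two members are about the same in the share of its change in bond order that C9-C2 has made and the charge on C2, all at the transition state. The other end of the breaking bond is C9, the ring methylene carbon, and its charge is the next point of comparison: the charge on C9 at the transition state of the acetoxy member, -0.38 e, is more positive than that at the transition state of the tert-butoxy member, -0.41 e.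

Then the end of each step. Both chains hold the sequence C2, N4, C8, C9, with double bonds at N4-C2 and C9-C8. For the two ring openings, the reaction energy in electronic energy between the reactant and the product, each at its lowest located minimum at ωB97M-V/def2-TZVP//B3LYP-D3(BJ)/def2-SVP in the gas phase for the tert-butoxy member, -17.0 kcal/mol, is lower than that for the acetoxy member, -4.7 kcal/mol. Another pair of barriers closes the comparison: the barrier in electronic energy above the reactant at its lowest located minimum at B3LYP-D3(BJ)/def2-SVP in the gas phase for the tert-butoxy member, 20.3 kcal/mol, is lower than that for the acetoxy member, 28.8 kcal/mol.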